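What sits on the reacting atoms? Here is the step as drawn: `C[C:8]#[N+:5][CH2-:2].C[C:4](C1CC1)=[CH2:9]>>C[C:8]1=[N:5][CH2:2][C@@:4](C)(C2CC2)[CH2:9]1`. As drawn, from left to right, this step is a 1,3-dipolar cycloaddition of a nitrile ylide to an alkene. Start with the ylide. C8 carries a methyl group and is joined by a triple bond to N5, which bears the formal plus charge. N5 is also joined to C2, a methylene end with the formal minus charge. And the alkene, what does it carry? C9 is a bare methylene end with two hydrogens, while C4, at the other end of the double bond, carries a methyl group and a cyclopropyl ring. Which bonds change? C2-C4 forms, joining the ylide's methylene end to the substituted alkene carbon. C8-C9 forms at the other end, joining the methyl-bearing ylide carbon to the alkene's methylene end. C4-C9 drops to a single bond. What is new in the product? A five-membered ring carrying no formal charges, with a double bond between C8 and N5. C4 now has four carbon neighbours and is a stereocentre. On geometries from B3LYP-D3(BJ)/def2-SVP throughout: electronic energies in the gas phase, with barriers from the separated molecules. This step's barrier reads 9.5 kcal/mol at M06-2X/def2-TZVP and 9.2 kcal/mol at ωB97M-V/def2-TZVP, a move by -0.3 kcal/mol. In its class, 105 steps computed alike, the same change comes to -0.2 kcal/mol in the median and to between -0.5 kcal/mol and +0.1 kcal/mol in eight of ten: this step lies inside that span. In the median the class hardly moves, by -0.2 kcal/mol: what matters is the allowance; what carries over to a next step computed alike is the barrier at M06-2X/def2-TZVP plus the class's median, with an allowance of 0.3 kcal/mol, as an estimate of the barrier at ωB97M-V/def2-TZVP: eight of ten or more of the counted steps lay inside. Left as it stands, this step's 9.5 kcal/mol at M06-2X/def2-TZVP lies 0.3 kcal/mol from its barrier at ωB97M-V/def2-TZVP; the sum with the median, 9.3 kcal/mol, is 0.1 kcal/mol off, within the allowance. None of the 105 steps counted is this step.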